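Look at the reaction as drawn, everyone: `[CH2:5]=[CH:3][O-:7].C[C:1](C)=[CH:10][CH:4]=[O:6]>>C[C:1](C)([CH2:5][CH:3]=[O:7])/[CH:10]=[CH:4]/[O-:6]`. What sits on the reacting atoms? C5 is a bare methylene end bonded to C3, and C3 carries O7, the oxygen with the negative charge. C1 carries two methyl groups and a double bond to C10, and C10 is joined to C4, the carbon of the aldehyde group with O6. What has to change? The new bond C5-C1 forms, and C1-C10 drops to a single bond. C10-C4 rises to a double bond, as does C3-O7, while C5-C3 and C4-O6 each drop to a single bond. The negative charge ends up on O6. As drawn, from left to right, this step is a Michael addition of an enolate or phenolate through carbon.

So how high is the barrier of this step? Counted from where? And does the number change when you change the level? To put a number on it, note that energies are given in electronic energy at ωB97M-V/def2-TZVP//B3LYP-D3(BJ)/ma-def2-SVP (with p functions on hydrogen) in a conductor-like polarizable continuum model of dimethyl sulfoxide, unless something else is named, and a barrier is counted from the separated molecules; the geometries were optimised in that medium too. For the climb to the saddle point, the calculation gives a barrier of 9.0 kcal/mol in electronic energy above the separated molecules at ωB97M-V/def2-TZVP//B3LYP-D3(BJ)/ma-def2-SVP (with p functions on hydrogen) in a conductor-like polarizable continuum model of dimethyl sulfoxide.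

Is that the barrier? It is one barrier, counted from one starting point. You can also start from the complex that the two partners form, the minimum at the reactant end of the path. From there, the same saddle point has a barrier of 12.2 kcal/mol in electronic energy above the complex of the two partners at ωB97M-V/def2-TZVP//B3LYP-D3(BJ)/ma-def2-SVP (with p functions on hydrogen) in a conductor-like polarizable continuum model of dimethyl sulfoxide.

How far apart do the two zeros lie on the level of the geometries? Counted from the complex of the two partners the barrier in electronic energy at B3LYP-D3(BJ)/ma-def2-SVP (with p functions on hydrogen) in a conductor-like polarizable continuum model of dimethyl sulfoxide is 2.4 kcal/mol higher than counted from the separated molecules. The depth of the complex is no sharp number here: in a double-zeta basis close partners borrow each other's basis functions, and that lowers both the complex and the transition state by a few kcal/mol against the separated molecules.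

Now keep the structures as they are and change only the method. What does each one give? In the calculation, on the geometries optimised at B3LYP-D3(BJ)/ma-def2-SVP (with p functions on hydrogen), the saddle point's and those of the minima on both sides, the barrier in electronic energy above the separated molecules in a conductor-like polarizable continuum model of dimethyl sulfoxide comes to 4.3 kcal/mol at B3LYP-D3(BJ)/ma-def2-SVP (with p functions on hydrogen), 5.2 kcal/mol at B3LYP-D3(BJ)/def2-TZVP, 7.6 kcal/mol at M06-2X/def2-TZVP and 9.0 kcal/mol at ωB97M-V/def2-TZVP.

And where does the step lead? The step has a -8.2 kcal/mol reaction energy in electronic energy between the minima at the two ends of the path at B3LYP-D3(BJ)/ma-def2-SVP (with p functions on hydrogen) in a conductor-like polarizable continuum model of dimethyl sulfoxide. The path has a -10.6 kcal/mol reaction energy in electronic energy between the minima at the two ends of the path at ωB97M-V/def2-TZVP//B3LYP-D3(BJ)/ma-def2-SVP (with p functions on hydrogen) in a conductor-like polarizable continuum model of dimethyl sulfoxide.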